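Begin at the reactant end of the path, before any bond has started to change: the two reactants are still separate molecules. One is `O=c1o[cH:7][cH:3][cH:2][cH:10]1`, a six-membered ring of five carbons and one oxygen, with a carbonyl group on the ring carbon next to that oxygen. The other is `C[N:8](C)/[CH:9]=[CH:4]/C=O`, an open chain. The reaction as drawn is `O=c1o[cH:7][cH:3][cH:2][cH:10]1.C[N:8](C)/[CH:9]=[CH:4]/C=O>>C[N:8](C)[C@H:9]1[C@H:7]2OC(=O)[C@H:10]([CH:2]=[CH:3]2)[C@@H:4]1C=O`. As drawn, from left to right, this step is a Diels-Alder reaction of a 2-pyrone with an alkene.

Start with the ring. Its four labelled carbons run in the order C7, C3, C2, C10, and each carries one hydrogen. The two ends of this stretch are the reacting atoms on this side, and they differ as drawn. C7 is bonded to the ring oxygen, while C10 is bonded to the carbon of the ring carbonyl group. The remaining link of the ring joins that carbonyl carbon to the ring oxygen, so an ester group closes the ring between C7 and C10.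

In the alkene, C9 and C4 are joined by the double bond, and each carries one hydrogen. C9 bears the dimethylamino group through N8, and C4 bears a formyl group. Both reacting atoms of the alkene therefore carry a group with a heteroatom, nitrogen on one and the oxygen of the aldehyde on the other.

Two bonds form in this step: C10-C4 and C7-C9. The ring carbon next to the carbonyl carbon joins the alkene carbon with the formyl group, and the ring carbon with the oxygen joins the alkene carbon with the dimethylamino group. In the drawn product, C4-C9 drops to a single bond, C10-C2 drops to a single bond and C3-C7 drops to a single bond, while C2-C3 rises to a double bond. No bond breaks as drawn.

The atoms C7, C3, C2, C10, C4 and C9 make up a new six-membered ring of carbons in the product. The ring oxygen and the carbonyl carbon stay behind as a bridge of two atoms between C7 and C10. The dimethylamino group stays on C9 and the formyl group on C4. The transition state has the s-cis shape: the non-reacting carbonyl group on C4 has its oxygen on the same side of its bond to C4 as the double bond C4-C9.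

A bond's progress is the share made of its change in Wiberg bond order from end to end of the path; the energies, electronic, in the gas phase, at B3LYP-D3(BJ)/def2-SVP, count from the complex of the two partners. 35.2 kcal/mol is the barrier, +4.9 kcal/mol the reaction energy. The saddle point has C10-C4 at 2.11 Å (bond order 0.46) and C7-C9 at 2.08 Å (bond order 0.46). On the mean the two forming bonds have come 49% of their way at the saddle point; the 181 steps of its class computed alike show a median of 40%, eight of ten between 37% and 43%: this step lies over the upper end of that span. Halved at the median of their reaction energies, -14.4 kcal/mol, these steps show a median of 40% at the saddle points of the more downhill half and of 41% in the other half: within a point of each other: in this class the two halves do not part; this step is of the less downhill half. Its class beside two others computed alike, in the order of their median reaction energies; each gives that median and the median of how far the bonds have come at the saddle points: a 1,3-dipolar cycloaddition of a diazo compound to an alkyne, 277 steps: -44.4 kcal/mol, 26%; this step's class, 181 steps: -14.4 kcal/mol, 40%; a 1,3-dipolar cycloaddition of nitrous oxide to an alkene, 79 steps: +0.9 kcal/mol, 42%. In this step's class the bonds have come within 3 points of the class's median in eight of ten or more of the steps: so much to allow for on a next step of the class. With the geometries unchanged, a better level, ωB97M-V/def2-TZVP, gives this step a reaction energy of -5.7 kcal/mol. In electronic energy the step is therefore downhill, not uphill. At ωB97M-V/def2-TZVP the median reaction energy for this step's class would be about -21 kcal/mol in place of -14.4 kcal/mol. At ωB97M-V/def2-TZVP the median reaction energy for the 1,3-dipolar cycloaddition of nitrous oxide to an alkene would be about -5 kcal/mol in place of +0.9 kcal/mol, so over half of the steps counted for it are downhill, not uphill.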